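In the step `CN(C)C(=O)[C@H]1C[C@@H:8]2[C:5](=O)[O:7][C@H:2]1[CH:1]=[CH:6]2>>O=[C:5]=[O:7].CN(C)C(=O)[C@H]1C[CH:8]=[CH:6][CH:1]=[CH:2]1`, a dimethylamide group sits on the ring carbon next to C2, and a methylene group sits next to C8. The step drawn here, read from left to right, is a retro-Diels-Alder loss of carbon dioxide from the bicyclic adduct of a 2-pyrone and an alkene. The reactant has two bridgehead carbons, C2 and C8, each bearing one hydrogen and joined to the other by three bridges of two atoms each. One bridge is the lactone unit: the carbonyl carbon C5 is bonded to C8 and to the ring oxygen O7, and O7 is bonded to C2. Another bridge is the alkene unit, with C1 on C2, C6 on C8 and a double bond between C1 and C6. The remaining bridge consists of the methylene carbon and the carbon with the dimethylamide group. Two bonds break, C8-C5 and C2-O7, and the lactone bridge departs as carbon dioxide, in which O7-C5 rises to a double bond. The new six-membered carbocycle is a conjugated diene: C8-C6 and C1-C2 each rise to a double bond, and C6-C1 drops to a single bond. C8 and C2 now each bear one hydrogen as alkene carbons. Electronic energies in the gas phase, barriers from the reactant at its lowest located minimum; both levels on geometries from B3LYP-D3(BJ)/def2-SVP. -0.8 kcal/mol: by so much this step's barrier moves from M06-2X/def2-TZVP, 40.6 kcal/mol, to ωB97M-V/def2-TZVP, 39.8 kcal/mol. Eight of ten of the 244 steps of its class computed alike show a move between -0.7 kcal/mol and -0.2 kcal/mol, with a median of -0.5 kcal/mol: this step lies under the lower end of that span. The barrier at ωB97M-V/def2-TZVP of a next step computed alike is estimated by its barrier at M06-2X/def2-TZVP with the class's median added, give or take 0.3 kcal/mol: eight of ten or more of the counted steps lay inside. Taken as it is, this step's barrier at M06-2X/def2-TZVP misses the one at ωB97M-V/def2-TZVP by 0.8 kcal/mol; with the median added it reads 40.1 kcal/mol and misses by 0.3 kcal/mol: within the allowance; that allowance is the span's longer side from the median: a step can lie beyond the end nearer the median and within the allowance. This step is itself among the 244 steps counted.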